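On the left of `CC(C)[C@@:9]1(C(F)(F)F)[CH2:8][C:4](=O)[O:3]1>>CC(C)[C:9](C(F)(F)F)=[O:3].O=[C:4]=[CH2:8]`, C9 carries an isopropyl group and a trifluoromethyl group, and next to it stands the methylene carbon C8, which bears two hydrogens. As drawn, from left to right, this step is a [2+2] cycloreversion of a beta-lactone to a ketene and a carbonyl compound. The reactant `CC(C)[C@@:9]1(C(F)(F)F)[CH2:8][C:4](=O)[O:3]1` has a four-membered ring made up of C9, C8, C4 and O3. C9 is a stereocentre, and its four neighbours are the isopropyl carbon, the trifluoromethyl carbon, C8 and O3. C4 is the carbonyl carbon of the ring: it is bonded to C8, to the ring oxygen O3 and, by a double bond, to an oxygen outside the ring that carries no label. O3 links C4 to C9, so the ring contains an ester linkage whose oxygen is attached to the substituted carbon C9.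

All four bonds of the ring change. Two of them break, C8-C9 and O3-C4, and the ring opens into two separate molecules. Of the other two, C8-C4 rises to a double bond and C9-O3 rises to a double bond. The isopropyl and trifluoromethyl groups stay attached to C9, and the unlabelled oxygen stays on C4 with its double bond. In `CC(C)[C:9](=[O:3])C(F)(F)F`, C9 now has three neighbours, the two groups it carried from the start and O3, which is joined to it by the new double bond. In `[CH2:8]=[C:4]=O`, C4 bears two double bonds, one to C8 and one to the unlabelled oxygen, and C8 is a methylene end.

Geometries from B3LYP-D3(BJ)/def2-SVP; on them electronic energies in the gas phase, barriers from the reactant at its lowest located minimum. +3.5 kcal/mol: by so much this step's barrier moves from B3LYP-D3(BJ)/def2-SVP, 55.0 kcal/mol, to ωB97M-V/def2-TZVP, 58.5 kcal/mol. The 161 steps of its class computed alike show +5.4 kcal/mol in the median for that change, eight of ten between +3.5 kcal/mol and +7.9 kcal/mol: this step lies at the lower edge of that span. Add the class's median to a barrier at B3LYP-D3(BJ)/def2-SVP: in eight of ten or more of these steps the sum lay within 2.5 kcal/mol of the barrier at ωB97M-V/def2-TZVP; on a next step of the class allow for as much. Tried on this step: 60.4 kcal/mol expected, 58.5 kcal/mol found at ωB97M-V/def2-TZVP: off by 1.9 kcal/mol, inside the allowance.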